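What changes in this step, atom by atom, and what stands on each side of the arrow?

The ring of atoms in which the bonds change has five members, and the labels on the reaction mark each of them: `N#Cc1cccc([C:7]#[N+:3][O-:2])c1.CO[C:4]#[CH:1]>>CO[c:4]1[o:2][n:3][c:7](-c2cccc(C#N)c2)[cH:1]1`. As drawn, from left to right, this step is a 1,3-dipolar cycloaddition of a nitrile oxide to an alkyne.

Let us read the left side slowly, one molecule at a time. The nitrile oxide `N#Cc1cccc([C:7]#[N+:3][O-:2])c1` is built on a benzene ring that bears a cyano group and, meta to it, a chain of three atoms: C7, N3 and O2. In that chain C7 is triply bonded to N3, N3 carries a formal positive charge and O2 a formal negative one. C7 is the atom attached to the benzene ring. The alkyne `[CH:1]#[C:4]OC` has its triple bond between C1 and C4, with a hydrogen on C1 and a methoxy group on C4.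

The right side holds a single molecule, `CO[c:4]1[cH:1][c:7](-c2cccc(C#N)c2)[n:3][o:2]1`, an isoxazole, whose five-membered ring runs C7, N3, O2, C4, C1 and back to C7. Two new bonds close that ring. C7-C1 forms between the carbon of the nitrile oxide and the hydrogen-bearing carbon of the alkyne. O2-C4 forms between the oxygen and the methoxy-bearing carbon. Nothing is broken outright in the drawing, yet both triple bonds are gone: C7-N3 drops to a double bond, and C1-C4 drops to a double bond as well. The product carries no formal charges.

In this class two molecules become one; the geometries, the harmonic frequencies and the energies all come from one level, B3LYP-D3(BJ)/def2-SVP in the gas phase; for both reaction energies the reactant side's energy is taken off the product side's: a difference between the separate, relaxed molecules of the two sides; 298.15 K, every species an ideal gas at 1 atm. The correction of this step is +18.1 kcal/mol: its reaction energy is -92.1 kcal/mol in electronic energy and -74.0 kcal/mol in free energy. By itself the entropy term is +14.7 kcal/mol: of two molecules' translation and rotation only one molecule's is left in the product; the remaining +3.4 kcal/mol of the correction comes from zero-point energy and thermal enthalpy. Class aside, over 22,021 computed steps in which two molecules become one, none larger than 28 non-hydrogen atoms, the middle one of the corrections is +18.1 kcal/mol; four in five stay between +16.1 kcal/mol and +19.7 kcal/mol; for a step whose class is not counted, that gives: electronic reaction energy plus 18.1 kcal/mol, margin 2.0 kcal/mol. That count is mostly of cycloadditions, though, and a whole class of any kind can lie outside its margin, often at about 15 kcal/mol. Narrowed to this class (231 counted steps) the median correction is +18.6 kcal/mol and four in five fall between +17.1 kcal/mol and +20.4 kcal/mol; this step lies inside that range. For a further step of the class: add 18.6 kcal/mol to its electronic reaction energy to obtain the one in free energy; margin 1.8 kcal/mol, as far as that range reaches from the median; it is the correction's spread that the margin measures: how accurate the reaction energy is at this level is another matter. On this step the rule by the count of molecules gives -74.0 kcal/mol, which is the computed value to the tenth. With the class known, -92.1 kcal/mol plus 18.6 kcal/mol comes to -73.5 kcal/mol, which leaves 0.5 kcal/mol to the computed -74.0 kcal/mol, inside the class's margin of 1.8 kcal/mol; of the two the rule by the count of molecules lands nearer.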